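Exam question: for the step `C[C+]([CH:9]=[CH2:1])[C:8](F)=[CH2:6]>>CC1=[C:8](F)[CH2:6][CH2:1][CH+:9]1`, what is the barrier, given that one saddle point can be quoted as several correct numbers?

C1-C6 is the bond to be made: it forms between the two methylene ends of the open cation. No bond breaks outright. C1-C9 drops to a single bond. C8-C6 drops to a single bond. In the drawn reactant the formal positive charge stands on the carbon that bears the methyl group, the atom joined to both C9 and C8. In the drawn product that charge stands on C9, and the methyl-bearing carbon has its double bond to C8, which keeps the fluorine. The product carries a five-membered ring of carbon atoms. The step drawn here, read from left to right, is a 4 pi electrocyclic ring closure of a pentadienyl cation.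

Three questions are open. How high is the saddle point of this closure? How far does the figure move from one kind of energy to the next? From which minimum does the count begin?

What follows is electronic energy at ωB97M-V/def2-TZVP on geometries from B3LYP-D3(BJ)/def2-SVP in the gas phase wherever nothing else is named, with each barrier counted from the reactant at its lowest located minimum. For this closure the calculation gives a barrier of 6.9 kcal/mol in electronic energy above the reactant at its lowest located minimum at ωB97M-V/def2-TZVP//B3LYP-D3(BJ)/def2-SVP in the gas phase. The vibrational ground state enters next, and the computed figure becomes a barrier of 6.5 kcal/mol in electronic energy with zero-point energy above the reactant at its lowest located minimum at ωB97M-V/def2-TZVP//B3LYP-D3(BJ)/def2-SVP in the gas phase.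

The enthalpy of activation is the difference in enthalpy between the transition state and the reactant, which brings in thermal motion and the pressure-volume term. Here the closure has a barrier of 5.9 kcal/mol in enthalpy above the reactant at its lowest located minimum at ωB97M-V/def2-TZVP//B3LYP-D3(BJ)/def2-SVP in the gas phase. Free energy is the next kind, and the closure then carries a barrier of 7.7 kcal/mol in free energy (harmonic, 1 atm) above the reactant at its lowest located minimum at ωB97M-V/def2-TZVP//B3LYP-D3(BJ)/def2-SVP in the gas phase. The treatment of the low modes is a further choice, which brings a barrier of 7.2 kcal/mol in free energy (low modes after Grimme, 1 atm) above the reactant at its lowest located minimum at ωB97M-V/def2-TZVP//B3LYP-D3(BJ)/def2-SVP in the gas phase. The standard state is the remaining choice. On the harmonic route the closure has a barrier of 7.7 kcal/mol in free energy (harmonic, 1 M) above the reactant at its lowest located minimum at ωB97M-V/def2-TZVP//B3LYP-D3(BJ)/def2-SVP in the gas phase. With the low modes treated after Grimme it has a barrier of 7.2 kcal/mol in free energy (low modes after Grimme, 1 M) above the reactant at its lowest located minimum at ωB97M-V/def2-TZVP//B3LYP-D3(BJ)/def2-SVP in the gas phase.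

From where is the barrier counted? The path of this step has a minimum of its own at its reactant end, a starting point apart from the one used so far. Counted from there, the computed path has a barrier of 6.1 kcal/mol in electronic energy above the minimum at the reactant end of the path at ωB97M-V/def2-TZVP//B3LYP-D3(BJ)/def2-SVP in the gas phase.

The step has a reaction energy of -33.1 kcal/mol in electronic energy between the minima at the two ends of the path at ωB97M-V/def2-TZVP//B3LYP-D3(BJ)/def2-SVP in the gas phase. A second method gives a reaction energy of -29.3 kcal/mol in electronic energy between the minima at the two ends of the path at B3LYP-D3(BJ)/def2-SVP in the gas phase.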